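The groups on the reacting atoms can be read straight off `[BH3-:4][NH3+:9].CC(=O)OCC/[CH:6]=[N:2]/C>>[BH2:4][NH2:9].CC(=O)OCC[CH2:6][NH:2]C`. As drawn, from left to right, this step is a transfer of two hydrogens from an amine borane to an imine. On the left, `[BH3-:4][NH3+:9]` is the amine borane: B4 is bonded to N9, B4 carries three hydrogens, one of them H4, and N9 carries three hydrogens, one of them H9. B4 bears a formal minus charge and N9 a formal plus charge. The imine, `C/[N:2]=[CH:6]/CCOC(C)=O`, has a double bond between C6 and N2. N2 carries a methyl group. C6 carries one hydrogen and a chain of two methylene groups, and that chain ends at the oxygen of an acetate ester. On the right stand two molecules. In `[BH2:4][NH2:9]`, B4 is bonded to N9, each of them carries two hydrogens, and neither has a formal charge. In `C[NH:2][CH2:6]CCOC(C)=O`, N2 is an amine nitrogen that carries the methyl group, the former H9 and C6. C6 holds two hydrogens, one of them the former H4. H9-N2 and H4-C6 are the new bonds, while H9-N9 and B4-H4 are lost. C6-N2 drops to a single bond. Electronic energies in the gas phase are used throughout; each reaction energy is taken between the separate, relaxed molecules of the two sides; the geometries come from B3LYP-D3(BJ)/def2-SVP and stay the same at both levels. From B3LYP-D3(BJ)/def2-SVP to B3LYP-D3(BJ)/def2-TZVP this step's reaction energy goes from -29.0 kcal/mol to -27.8 kcal/mol; the shift is +1.2 kcal/mol. Over 127 counted steps of this class, the median shift is +1.1 kcal/mol and eight of ten fall between +0.5 kcal/mol and +1.8 kcal/mol; this step is among those counted and lies inside that span. On a further step of the class, add 1.1 kcal/mol to its reaction energy at B3LYP-D3(BJ)/def2-SVP to estimate the one at B3LYP-D3(BJ)/def2-TZVP, give or take 0.7 kcal/mol, as far as that span reaches from the median; the margin is on the shift between the two levels alone, not on how accurate either level is. Worked on this step, -29.0 kcal/mol plus 1.1 kcal/mol makes -27.9 kcal/mol, where B3LYP-D3(BJ)/def2-TZVP gives -27.8 kcal/mol, a gap of 0.1 kcal/mol, inside the margin.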